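`C[C@@H:7]1[N:1]=[N:3][CH2:8][CH:4]=[C:5]1c1ccoc1`

C7-N1 and C8-N3 have to break in `C[C@@H:7]1[N:1]=[N:3][CH2:8][CH:4]=[C:5]1c1ccoc1>>C/[CH:7]=[C:5](\c1ccoc1)[CH:4]=[CH2:8].[N:1]#[N:3]`, and every other bond that changes joins atoms already bonded in the reactant. As drawn, from left to right, this step is a retro-Diels-Alder loss of dinitrogen from a 3,6-dihydropyridazine to a diene.

The reactant `C[C@@H:7]1[N:1]=[N:3][CH2:8][CH:4]=[C:5]1c1ccoc1` is a six-membered ring of C7, N1, N3, C8, C4 and C5. Its two nitrogens, N1 and N3, are joined by a double bond, and each is bonded to one ring carbon: N1 to C7, N3 to C8. C4 and C5 carry the ring's carbon-carbon double bond. C7 is a stereocentre as drawn, and it bears a methyl group and a hydrogen. C8 is a methylene carbon, with two hydrogens and no substituent. C4 bears one hydrogen. C5 bears a furan ring, attached through a ring carbon that is one atom removed from the oxygen. The two carbons bonded to nitrogen therefore differ: C7 has the methyl group, and C8 has hydrogens alone. The furan ring sits on C5, next to C7, and none of its bonds stands among those that change.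

With C7-N1 and C8-N3 broken, N1 and N3 leave as dinitrogen `[N:1]#[N:3]`, and N3-N1, a double bond in the ring, rises to a triple bond. In the carbon fragment, C7-C5 rises to a double bond, C4-C8 rises to a double bond, and C5-C4 drops to a single bond. The product `[CH2:8]=[CH:4]/[C:5](=[CH:7]/C)c1ccoc1` is an open-chain diene: C7 now bears its methyl group and hydrogen on a new double bond to C5, C8 is a terminal methylene on a new double bond to C4, and C5 still bears the furan ring.

Electronic energies in the gas phase, barriers from the reactant at its lowest located minimum; both levels on geometries from B3LYP-D3(BJ)/def2-SVP. This step's barrier is 10.6 kcal/mol at B3LYP-D3(BJ)/def2-SVP and 8.9 kcal/mol at B3LYP-D3(BJ)/def2-TZVP: it moves by -1.7 kcal/mol. For that change the class's median is -1.7 kcal/mol over 326 steps computed alike; eight of ten lie between -2.0 kcal/mol and -1.2 kcal/mol; this step lies inside that span. What to allow for on a next step of this class computed alike: 0.5 kcal/mol around the barrier at B3LYP-D3(BJ)/def2-SVP with the class's median added, as in eight of ten or more of these steps. Tried on this step: 8.9 kcal/mol expected, 8.9 kcal/mol found at B3LYP-D3(BJ)/def2-TZVP: off by 0.0 kcal/mol, inside the allowance.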